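The case concerns an enamine, `C/[CH:6]=[CH:3]/N`, and an amide, `N[C:1](=O)[CH3:2]`, which combine to `C[C@@H:6]([C:1](N)=O)[C@@H:3](N)[CH3:2]`. The drawn structures fix the surroundings of the reacting atoms. C3 and C6 are the two carbons of the double bond in the enamine. C3 bears the amino group, and C6 bears a methyl group. In the amide, C1 is the carbonyl carbon, bonded to oxygen, to the amide nitrogen and to the methyl carbon C2. In the product, C1 with its oxygen and nitrogen sits on C6, and the methyl carbon C2 sits on C3, next to the amino group.

The bookkeeping is then plain. C2-C3 forms and C1-C6 forms, while C2-C1 breaks. C3-C6 drops to a single bond. The amide is thus split at its carbon-carbon bond, and its two parts end on neighbouring carbons of the former alkene. The reacting atoms C1, C2, C3 and C6 form a ring of four atoms at the transition state.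

Three questions remain open once the structures have been read. Do the bonds change in one sweep or in a sequence? Where on the path does the transition state lie? How high is the barrier for cutting a carbon-carbon bond in this manner?

Two conventions are needed for the walk from the reactant end to the product end. Throughout, by bond order is meant the Wiberg bond order in the IAO basis. Further, energies are given in electronic energy at B3LYP-D3(BJ)/def2-SVP in the gas phase, unless something else is named, and a barrier is counted from the complex of the two partners.

The thing to look at near the reactant end is the contact between the carbonyl carbon and C6, set against the bond that still ties the methyl carbon to C1. In the calculation, 24% into the stretch of the path in which the bonds change, the electronic energy at B3LYP-D3(BJ)/def2-SVP in the gas phase stands at 53.2 kcal/mol above the complex of the two partners; C2-C3 is 2.64 Å long (bond order 0.01), C1-C6 is 1.88 Å long (0.45), C2-C1 is 1.56 Å long (0.94).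

On the matter of sequence, along the path C1-C6 changes before C2-C3, and along the path C1-C6 changes before C2-C1. The computed profile adds that the path has a single stage.

The location of the top comes next. According to the bond changes, the transition state lies at 52% of the stretch of the path in which the bonds change.

The height of that top is the central quantity of the case. The optimised saddle point corresponds to a barrier in electronic energy above the complex of the two partners at B3LYP-D3(BJ)/def2-SVP in the gas phase that comes to 73.9 kcal/mol. A single-point evaluation on the same geometry yields a barrier in electronic energy above the complex of the two partners at ωB97M-V/def2-TZVP//B3LYP-D3(BJ)/def2-SVP in the gas phase that comes to 72.3 kcal/mol.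

What remains to inspect is the product end, where the methyl carbon has to settle on C3 and its link to the carbonyl carbon has to be given up. There, 97% into the stretch of the path in which the bonds change, the electronic energy at B3LYP-D3(BJ)/def2-SVP in the gas phase stands at 23.7 kcal/mol above the complex of the two partners; C2-C3 is 1.92 Å long (bond order 0.86), C1-C6 is 1.51 Å long (0.93), C2-C1 is 2.46 Å long (0.02).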